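Look at what sits on the reacting atoms in `FC(F)(F)[C:2]([CH:4]=[CH2:8])=[O:1].C1C[CH:7]=[CH:3]O1>>FC(F)(F)[C:2]1=[CH:4][CH2:8][C@@H:7]2CCO[C@@H:3]2[O:1]1`: the trifluoromethyl group is on the carbonyl carbon C2 of the left-hand molecule, and the ring oxygen is on C3 of the right-hand one. The step drawn here, read from left to right, is a hetero-Diels-Alder reaction of a heterodiene with an alkene. The heterodiene is `[CH2:8]=[CH:4][C:2](=[O:1])C(F)(F)F`, a ketone with the four-atom run O1, C2, C4, C8: the carbonyl oxygen O1 is double-bonded to C2, C2 is joined by a single bond to C4, and C4 is double-bonded to the methylene end C8. C4 carries one hydrogen, and C2 carries none. The alkene is `[CH:7]1=[CH:3]OCC1`, a five-membered cyclic enol ether. Its double bond C7-C3 lies inside the ring. C3 carries one hydrogen and the ring oxygen; C7 carries one hydrogen and a ring methylene group. The two ends of the heterodiene meet the two ends of the alkene. The methylene end C8 bonds to C7, so C8-C7 forms, and the carbonyl oxygen bonds to C3, so O1-C3 forms. Two bonds form and none breaks. Within the heterodiene, C2-O1 drops to a single bond, C8-C4 drops to a single bond, and C4-C2 rises to a double bond. In the alkene, C7-C3 drops to a single bond. What is new in `FC(F)(F)[C:2]1=[CH:4][CH2:8][C@@H:7]2CCO[C@@H:3]2[O:1]1` is a six-membered ring of O1, C2, C4, C8, C7 and C3, fused to the original five-membered ring along C7-C3. C3 now bears two oxygens, O1 and the ring oxygen; C2 keeps the trifluoromethyl group and now bears O1 by a single bond; C8 is a ring methylene group, and C7 and C3 are stereocentres as drawn. Both barriers are electronic energies in the gas phase, counted from the separated molecules, on geometries from B3LYP-D3(BJ)/def2-SVP. This step's numbers are for its exo transition state, which lies above the endo one. At B3LYP/def2-SVP this step's barrier is 13.5 kcal/mol, at B3LYP-D3(BJ)/def2-SVP 6.6 kcal/mol: a move by -6.9 kcal/mol. The 153 steps of its class computed alike show -7.4 kcal/mol in the median for that change, eight of ten between -8.5 kcal/mol and -6.5 kcal/mol: this step lies inside that span. What to allow for on a next step of this class computed alike: 1.1 kcal/mol around the barrier at B3LYP/def2-SVP with the class's median added, as in eight of ten or more of these steps. For this step too the sum came within the allowance: 6.1 kcal/mol, 0.5 kcal/mol from its barrier at B3LYP-D3(BJ)/def2-SVP.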